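The bonds at stake in `C1C[N+:4]([O-:9])=[CH:1]C1.C[C:8](C)=[S:5]>>C[C:8]1(C)[O:9][N:4]2CCC[C@@H:1]2[S:5]1` are C1-S5 and O9-C8, which form, and C1-N4 and S5-C8, which each drop to a single bond. As drawn, from left to right, this step is a 1,3-dipolar cycloaddition of a nitrone to a thiocarbonyl group. The nitrone, `[O-:9][N+:4]1=[CH:1]CCC1`, is a five-membered ring of N4, C1 and three methylene carbons. N4 carries a formal positive charge, and O9, bonded to it outside the ring, carries a formal negative charge. C1 bears one hydrogen and is bonded to a methylene carbon of the ring. The partner, `C[C:8](C)=[S:5]`, is thioacetone: C8 bears two methyl groups, and S5 is a terminal sulfur atom. The right-hand side holds a single molecule, `C[C:8]1(C)[O:9][N:4]2CCC[C@@H:1]2[S:5]1`, with no formal charges. It is bicyclic: a new five-membered ring of C8, O9, N4, C1 and S5 holds one oxygen, one nitrogen and one sulfur atom, and it shares C1-N4 with the ring of the nitrone. C1 is drawn as a stereocentre with one defined configuration, and its substituents are S5, N4, a hydrogen and a methylene carbon. C8 bears O9, S5 and the two methyl groups. A reaction energy is the difference between the separate, relaxed molecules of the two sides; both levels are run on one set of geometries, from B3LYP-D3(BJ)/def2-SVP; the comparison is of electronic energies in the gas phase. From B3LYP-D3(BJ)/def2-SVP to B3LYP-D3(BJ)/def2-TZVP this step's reaction energy goes from -25.1 kcal/mol to -19.1 kcal/mol: the reaction energy shifts by +6.0 kcal/mol. Over 40 counted steps of this class, the median shift is +5.3 kcal/mol and eight of ten fall between +4.3 kcal/mol and +7.0 kcal/mol; among those counted, this step lies inside that span. With a further step of this class in hand, its reaction energy at B3LYP-D3(BJ)/def2-SVP plus 5.3 kcal/mol stands for the one at B3LYP-D3(BJ)/def2-TZVP, usually to within 1.7 kcal/mol, as far as that span reaches from the median; what the margin covers is the shift's spread among the counted steps, not the error of either level. For this step the rule yields -25.1 kcal/mol plus 5.3 kcal/mol, that is -19.8 kcal/mol; the value computed at B3LYP-D3(BJ)/def2-TZVP is -19.1 kcal/mol; 0.7 kcal/mol apart, inside the margin.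

How often such an estimate holds was counted on some computed cases of the class; for further cases it may hold less often.

With the geometries unchanged, a better level, ωB97M-V/def2-TZVP, gives this step a reaction energy of -30.2 kcal/mol.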